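Let us begin with what stands on the board, the two molecules as drawn. We have `CC[C:9]#[N+:6][CH2-:7]` and `C/[CH:1]=[CH:4]\OC(F)(F)F`. In the left-hand molecule the ethyl group sits on C9, C9 is triply bonded to N6, N6 carries the formal positive charge, and the methylene end C7 carries the formal negative charge. In the right-hand molecule C1 and C4 share the double bond. C1 holds a methyl group and one hydrogen, and C4 holds one hydrogen and the oxygen of the trifluoromethoxy group. Each molecule offers two different carbon ends, and there are two ways to join them.

One way is drawn here: `CC[C:9]#[N+:6][CH2-:7].C/[CH:1]=[CH:4]\OC(F)(F)F>>CC[C:9]1=[N:6][CH2:7][C@H:4](OC(F)(F)F)[C@@H:1]1C`. It makes C9-C1 and C7-C4, and the trifluoromethoxy-bearing carbon ends up beside the ring methylene, which has no substituent. We call this the path at unsubstituted carbon. The other way leads to `CC[C:9]1=[N:6][CH2:7][C@H:1](C)[C@@H:4]1OC(F)(F)F`. It makes C9-C4 and C7-C1, and the trifluoromethoxy-bearing carbon ends up beside the ethyl-bearing carbon. We call this the path at substituted carbon. Each product as drawn holds a five-membered ring. On both paths C1-C4 drops to a single bond and C9-N6 drops to a double bond.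

What would one expect from the structures alone? The forecaster reasoned that C7 would be the nucleophilic end of the left-hand molecule and C9 its electrophilic end, which is probably mistaken, since in a simple nitrile ylide the nucleophilic end is usually the nitrile carbon, here C9. The forecaster reasoned that the oxygen on C4 would make C1 the nucleophilic end of the double bond and C4 the accepting end. The forecaster thought that the trifluoromethyl group would blunt that donation and leave its direction unchanged. From these premises the forecaster argued that C9 should pair with C1 and that C7 should pair with C4. The forecaster argued that the trifluoromethoxy group on C4 should stay away from the ethyl group on C9. The forecaster expected that the path at unsubstituted carbon would have the lower barrier.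

Unless something else is named, an energy here is an electronic energy at ωB97M-V/def2-TZVP on geometries from B3LYP-D3(BJ)/def2-SVP in the gas phase and a barrier is counted from the separated molecules. The blind forecast that the trifluoromethoxy-bearing carbon at unsubstituted carbon path would have the lower barrier does not hold: the barrier in electronic energy above the separated molecules at ωB97M-V/def2-TZVP//B3LYP-D3(BJ)/def2-SVP in the gas phase on the trifluoromethoxy-bearing carbon at unsubstituted carbon path, 7.4 kcal/mol, and that on the trifluoromethoxy-bearing carbon at substituted carbon path, 7.6 kcal/mol, are about the same.

Now we follow each path to its saddle point and ask how far the new bonds have come. The charges are IAO charges and the bond orders are of Wiberg's kind, in the IAO basis, at B3LYP-D3(BJ)/def2-SVP. Take the path at unsubstituted carbon with its pair of new bonds. C9-C1 has made 25% of its change in bond order at the transition state of the trifluoromethoxy-bearing carbon at unsubstituted carbon path, and C7-C4 has made 24% of its change in bond order. At the transition state of the trifluoromethoxy-bearing carbon at unsubstituted carbon path, C9-C1 and C7-C4 are about equally far along. We put the same question to the path at substituted carbon. C9-C4 has made 24% of its change in bond order at the transition state of the trifluoromethoxy-bearing carbon at substituted carbon path, and C7-C1 has made 23% of its change in bond order. At the transition state of the trifluoromethoxy-bearing carbon at substituted carbon path, C9-C4 and C7-C1 are about equally far along. As to where the saddle points stand along the way, the transition state is early in both paths.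

Now for the gap between the two barriers. The barrier in electronic energy above the separated molecules at ωB97M-V/def2-TZVP//B3LYP-D3(BJ)/def2-SVP in the gas phase of the trifluoromethoxy-bearing carbon at substituted carbon path and that of the trifluoromethoxy-bearing carbon at unsubstituted carbon path lie 0.2 kcal/mol apart, which counts as about the same. We set the two paths side by side once more. The trifluoromethoxy-bearing carbon at unsubstituted carbon path and the trifluoromethoxy-bearing carbon at substituted carbon path lie too close to name a winner.

The charges at the two saddle points are the next thing to read, atom by atom. At the ends of the left-hand molecule, the path at unsubstituted carbon has 0.05 e on C9 at the transition state of the trifluoromethoxy-bearing carbon at unsubstituted carbon path and -0.24 e on C7. On the former double bond it has -0.15 e on C1 and -0.03 e on C4. At the same ends, the path at substituted carbon has 0.07 e on C9 at the transition state of the trifluoromethoxy-bearing carbon at substituted carbon path and -0.27 e on C7. On its former double bond it has 0.00 e on C4 and -0.17 e on C1. Placed next to each other, the charge on C7 at the transition state of the trifluoromethoxy-bearing carbon at substituted carbon path, -0.27 e, is more negative than that at the transition state of the trifluoromethoxy-bearing carbon at unsubstituted carbon path, -0.24 e.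

Each path ends in its own ring, and the reaction energy in electronic energy between the separate, relaxed molecules of the two sides at ωB97M-V/def2-TZVP//B3LYP-D3(BJ)/def2-SVP in the gas phase on the trifluoromethoxy-bearing carbon at substituted carbon path, -77.8 kcal/mol, is higher than that on the trifluoromethoxy-bearing carbon at unsubstituted carbon path, -78.9 kcal/mol. Read once more on the geometries themselves, the barrier in electronic energy above the separated molecules at B3LYP-D3(BJ)/def2-SVP in the gas phase on the trifluoromethoxy-bearing carbon at unsubstituted carbon path, 4.6 kcal/mol, and that on the trifluoromethoxy-bearing carbon at substituted carbon path, 4.7 kcal/mol, are about the same.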